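How high is the barrier of the step `Brc1ccc(-c2cc[n:8]cc2)cc1.[CH2:6]1[O:9][O:7]1>>Brc1ccc(-c2cc[n+:8]([O-:9])cc2)cc1.[CH2:6]=[O:7]`, and what does its transition state look like?

The forecaster could see the structures, the bonds that change, the level and the medium, but it could see no number of the calculation. As drawn, from left to right, this step is an oxidation of a pyridine at nitrogen to its N-oxide by a dioxirane. Partner A is `Brc1ccc(-c2cc[n:8]cc2)cc1`, which bears N8, and partner B is `[CH2:6]1[O:9][O:7]1`, which bears C6, O7 and O9. N8 is the ring nitrogen of partner A, and an aryl group bearing bromine stands on the ring carbon across from it. Partner B is drawn as a three-membered ring of one carbon and two oxygens. In that ring O9 is bonded to both C6 and O7. As drawn, N8-O9 forms, O9-O7 and O9-C6 break, and O7-C6 rises to a double bond. The right-hand side shows O9 on N8, with a formal positive charge on N8 and a formal negative charge on O9, and C6 still bonded to O7.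

The forecaster reasoned that the lone pair on N8 would attack O9 and push into the antibonding orbital of O9-O7. It reasoned that O9-O7 should therefore be the bond that lengthens most at the transition state. The forecaster expected O9-C6 to have only begun to lengthen there, with its cleavage largely coming afterward. The forecaster judged that a weak peroxide bond should give way to a strong carbonyl double bond and a dative nitrogen-oxygen bond, so that the step should release much energy. The forecaster concluded that the transition state should come early. It reasoned that an oxidant with no alkyl groups on its ring carbon should be very reactive, which should help keep the barrier down. The forecaster thought that the aryl group and its bromine should pull in opposite directions on N8 and should matter only slightly. The forecaster expected the barrier to be counted from a loosely bound complex of the two partners.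

The answer comes in three parts: the lengths, the progress of the bonds, and the energies. The path has a single stage. The one saddle point on it has a single imaginary frequency of 456i cm-1.

For the ring bond between the two oxygens, the optimised path has O9-O7 measuring 1.49 Å at the reactant end of the path and O9-O7 measuring 1.94 Å at the transition state. The forecast of 1.92 Å for O9-O7 came out 0.02 Å too short, which counts as a hit. For the ring bond between O9 and carbon, the optimised path has O9-C6 measuring 1.38 Å at the reactant end of the path and O9-C6 measuring 1.45 Å at the transition state. The forecast of 1.52 Å for O9-C6 came out 0.07 Å too long, which counts as a hit. Between the partners, the calculation has N8-O9 measuring 1.78 Å and N8-O9 measuring 1.27 Å at the product end of the path.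

Next comes the progress of each bond. Bond orders are Wiberg bond orders in the IAO basis and charges are IAO charges, at B3LYP-D3(BJ)/def2-SVP. The saddle point carries a bond order of 0.51 for N8-O9 at the transition state and a bond order of 1.19 for O7-C6. The bond order of O9-C6 at the transition state, 0.84, is larger than that of O9-O7, 0.45. N8-O9 stands at 40% of its change in bond order at the transition state, O9-O7 stands at 56% of its change in bond order and O9-C6 stands at 13% of its change in bond order. On average the three forming and breaking bonds stand at 37% of their change in bond order. The blind forecast that the transition state would be early holds: the transition state is early. Along the path O9-O7 changes before O9-C6. In the motion across the saddle point, N8-O9 makes up 49% of the stretching of the three forming and breaking bonds in the imaginary mode, O9-O7 makes up 40% of the stretching of the three forming and breaking bonds in the imaginary mode and O9-C6 makes up 11% of the stretching of the three forming and breaking bonds in the imaginary mode.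

The frontier orbitals and the charges belong here as well. Partner A has the HOMO of partner A at -6.7 eV at B3LYP-D3(BJ)/def2-SVP and the LUMO of partner A at -1.7 eV at B3LYP-D3(BJ)/def2-SVP. Partner B has the HOMO of partner B at -7.6 eV at B3LYP-D3(BJ)/def2-SVP and the LUMO of partner B at -0.8 eV at B3LYP-D3(BJ)/def2-SVP. The gap from the HOMO of partner A to the LUMO of partner B at B3LYP-D3(BJ)/def2-SVP, 5.9 eV, and the gap from the HOMO of partner B to the LUMO of partner A at B3LYP-D3(BJ)/def2-SVP, 5.9 eV, are about the same. At the saddle point, partner A has given up 0.48 e of charge at the transition state, and partner B has taken up 0.48 e of charge at the transition state.

The energies remain. The setting, unless another is named: electronic energy, ωB97M-V/def2-TZVP//B3LYP-D3(BJ)/def2-SVP, the gas phase, with a barrier measured from the complex of the two partners. The optimised structures themselves carry a 16.6 kcal/mol barrier above the complex of the two partners, in electronic energy at B3LYP-D3(BJ)/def2-SVP in the gas phase. The cost of reshaping the partners is the next item. The electronic distortion energy of partner B at B3LYP-D3(BJ)/def2-SVP in the gas phase, 32.6 kcal/mol, is larger than that of partner A, 1.5 kcal/mol. The 1.5 kcal/mol of electronic energy to distort partner A, the 32.6 kcal/mol of electronic energy to distort partner B and the electronic interaction energy of -24.0 kcal/mol between them add up to the barrier of 10.1 kcal/mol in electronic energy above the separated molecules at B3LYP-D3(BJ)/def2-SVP in the gas phase. One caution: in a basis of this size each partner borrows the other's basis functions once the two are close, which lowers the complex and the transition state by a few kcal/mol against the separated molecules (basis-set superposition). The step as a whole comes to a reaction energy of -29.8 kcal/mol between the minima at the two ends of the path, in electronic energy at ωB97M-V/def2-TZVP//B3LYP-D3(BJ)/def2-SVP in the gas phase. The climb itself comes out as a 25.4 kcal/mol barrier above the complex of the two partners, in electronic energy at ωB97M-V/def2-TZVP//B3LYP-D3(BJ)/def2-SVP in the gas phase. The blind forecast of 11.0 kcal/mol for the barrier in electronic energy above the complex of the two partners at ωB97M-V/def2-TZVP//B3LYP-D3(BJ)/def2-SVP in the gas phase came out 14.4 kcal/mol too low.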